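`CC(=O)OC[N+:8]([BH-:9](C)C)=[CH2:4]>>CC(=O)OC[N:8]([B:9](C)C)[CH3:4]`

`C[BH-:9](C)[N+:8](c1ccc(Br)cc1)=[CH2:4]>>C[B:9](C)[N:8](c1ccc(Br)cc1)[CH3:4]`

Each of the two reactions drawn here, read from left to right, is a hydride shift from boron to carbon in the Lewis adduct of a borane and an imine.

Same core in the acetoxymethyl member and the 4-bromophenyl member: N8 is drawn with a formal plus charge, double-bonded to the methylene carbon C4 and single-bonded to B9. B9 has a formal minus charge and carries two methyl groups plus the hydrogen H9. Both reactions make the same changes: H9-C4 forms, B9-H9 breaks, and in the same step C4-N8 drops to a single bond. C4 and B9 are both neighbours of N8, and H9 ends up on C4.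

The one difference is the third group on N8. In the acetoxymethyl member, N8 is bonded to a methylene carbon, which is bonded to the oxygen of an acetate ester. In the 4-bromophenyl member, N8 is bonded straight to a carbon of a benzene ring, with bromine on the ring carbon opposite. Either way the group stands on N8, the atom bonded to both C4 and B9, and none of its own bonds form or break.

Each product is neutral, with no formal charge on N8 or B9. N8 carries a methyl group built from C4 and the former H9, plus the varied group and B9, and B9 keeps its two methyl groups.

Electronic energy and the level B3LYP-D3(BJ)/def2-SVP hold for every barrier here; no lower barrier is named where the two lie within 1.0 kcal/mol; the zero of both barriers is the reactant at its lowest located minimum; the energies in both media rest on the geometries optimised in the gas phase.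

In the gas phase, the acetoxymethyl member has a barrier of 25.4 kcal/mol and the 4-bromophenyl member one of 24.9 kcal/mol; at 0.5 kcal/mol apart the two are too close to call.

The acetoxymethyl member comes to a barrier of 27.2 kcal/mol in a conductor-like polarizable continuum model of toluene, the 4-bromophenyl member to one of 25.9 kcal/mol; the gap is 1.3 kcal/mol, and the lower barrier is the 4-bromophenyl member's.

From the gas phase to the conductor-like model of toluene the acetoxymethyl member's barrier moves by +1.8 kcal/mol and the 4-bromophenyl member's by +1.0 kcal/mol; the gap between the two, counted as the 4-bromophenyl member's barrier less the acetoxymethyl member's, changes from -0.5 kcal/mol to -1.3 kcal/mol, by 0.8 kcal/mol.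

Over 115 counted pairs, made of 80 reactions of this class, the same change of medium moves a barrier by 1.4 kcal/mol in the median and a pair's gap by 0.3 kcal/mol, sizes without sign; eight of ten gaps move by 0.6 kcal/mol or less; among the 75 pairs with a called gap in the gas phase the order is the same in the conductor-like model of toluene for 71, the other way round for none and too close to call for 4; this pair is one of those counted.

With a further pair of the class in view, the gap in the conductor-like model of toluene is usually found within 0.6 kcal/mol of the gap in the gas phase; the barriers themselves move at least twice as far: 1.4 kcal/mol in the median against 0.3 kcal/mol; none of these numbers says how accurate the continuum model is.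

Worked on this pair: a move of 0.8 kcal/mol, beyond the 0.6 kcal/mol that eight of ten keep; the order of the two is too close to call in the gas phase and called in the conductor-like model of toluene, with the 4-bromophenyl member the lower.

How often such an estimate holds was counted on some computed cases of the class; for further cases it may hold less often.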